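Two bonds have to be broken in `C[C@H:4]1[CH:3]=[C:6](C2CCCC2)[CH2:5][S:7]1(=O)=O>>C/[CH:4]=[CH:3]\[C:6](C1CCCC1)=[CH2:5].O=[S:7]=O`: C4-S7 and C5-S7. No bond forms between two atoms that are apart in the reactant. As drawn, from left to right, this step is a cheletropic loss of sulfur dioxide from a 3-sulfolene to a diene.

What is the starting molecule? `C[C@H:4]1[CH:3]=[C:6](C2CCCC2)[CH2:5][S:7]1(=O)=O` is a five-membered ring of C4, C3, C6, C5 and S7. S7 sits between the ring carbons C4 and C5 and carries two oxygen atoms, each drawn with a double bond. C3 and C6 share the one carbon-carbon double bond of the ring. The remaining ring bond, C6-C5, is drawn single, and so is C4-C3.

What leaves, and what stays behind? S7 departs with both of its oxygen atoms as `O=[S:7]=O`, sulfur dioxide, and these two sulfur-oxygen links stay intact. The four carbons C4, C3, C6 and C5 remain joined as an open chain, which is the diene `C=C(/C=C\C)C1CCCC1`. The ring is gone from this part of the molecule, and S7 has no carbon neighbour left.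

What becomes of the bonds within that chain? C3-C6 drops to a single bond. C4-C3 rises to a double bond. C6-C5 rises to a double bond. The chain therefore ends up with two double bonds, joined through the single bond between C3 and C6.

What do the reacting atoms carry? C4 bears a methyl group and one hydrogen, and it is drawn as a stereocentre with a defined configuration. C5 is a methylene group with two hydrogens and no other substituent. The two carbons bonded to S7 are therefore unlike each other: one is substituted by methyl, the other is not. C3 bears one hydrogen. C6 bears a cyclopentyl group, a saturated ring of five carbons attached through one of them, and no hydrogen.

How do these groups appear in the product? The methyl group stays on C4, and the stereocentre there is gone. The double bond between C4 and C3 is drawn cis, with the methyl group and C6 on the same side. C5 is now a methylene end, and the cyclopentyl group stays on C6.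

Counted from the minimum at the reactant end of the path, the energies are electronic, at B3LYP-D3(BJ)/def2-SVP in the gas phase; how far a bond has come is measured by the share made of its change in Wiberg bond order from end to end of the path. 23.4 kcal/mol up to the saddle point, +3.2 kcal/mol from end to end of the path. The saddle point in numbers: C4-S7 2.45 Å (bond order 0.27) and C5-S7 2.23 Å (bond order 0.40).

At the saddle point the two breaking bonds have come 57% of their way on the mean; its class, 408 steps computed alike, has a median of 54%, with eight of ten from 50% to 58%: this step lies at the upper edge of that span, within a point of its end. Of these steps the half with a reaction energy of +1.1 kcal/mol or under has its saddle points at a median of 54%, the other half at 55%: within a point of each other: in this class the two halves do not part; this step is of the half with the higher reaction energies. Three classes computed alike, in the order of their median reaction energies, each with that median and with the median of how far the bonds have come at its saddle points: a 1,3-dipolar cycloaddition of a nitrone to an alkyne, 223 steps: -43.3 kcal/mol, 31%; a [2+2] cycloaddition of a ketene with a carbonyl compound to a beta-lactone, 342 steps: -30.7 kcal/mol, 34%; this step's class, 408 steps: +1.1 kcal/mol, 54%. A next step of this step's class has 4 points to allow for around the class's median: eight of ten or more of its steps keep within that. B3LYP-D3(BJ)/def2-SVP puts this step's barrier too low: on the same geometries ωB97M-V/def2-TZVP gives 38.9 kcal/mol. For steps of this kind ωB97M-V/def2-TZVP puts the reaction energy about 13 kcal/mol higher than B3LYP-D3(BJ)/def2-SVP does, which would make it about +16 kcal/mol for this step. At ωB97M-V/def2-TZVP the median reaction energy for this step's class would be about +14 kcal/mol in place of +1.1 kcal/mol.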